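`[Cl:6][C:9][Cl:8].CC(C)CC(C)(C)[C:3]#[CH:4]>>CC(C)CC(C)(C)[C:3]1=[CH:4][C:9]1([Cl:6])[Cl:8]`

`[Cl:6][C:9][Cl:8].CC(C)(c1ccc(Br)cc1)[C:3]#[CH:4]>>CC(C)(c1ccc(Br)cc1)[C:3]1=[CH:4][C:9]1([Cl:6])[Cl:8]`

The two reactions shown share their class: either one, taken from left to right as drawn, is an addition of a singlet carbene to an alkyne (a cyclopropene forms).

In the isobutyl member and the 4-bromophenyl member alike, the left-hand side holds two molecules: the carbene, whose carbon C9 bears the chlorine atoms Cl6 and Cl8, and a terminal alkyne, with C3 and C4 joined by the triple bond and a hydrogen on C4. Beyond C3 both alkynes continue into a quaternary carbon that carries two methyl groups. The right-hand side of each reaction is one molecule with a three-membered ring. Its ring atoms are C3, C4 and C9, and C9 is the ring carbon with both chlorine atoms. The bonds present on the right-hand side and absent on the left-hand side are C9-C4 and C9-C3. C4-C3 is a triple bond as drawn on the left-hand side and a double bond on the right-hand side. No bond drawn on the left-hand side is gone on the right-hand side. The one group changed is the remaining substituent on the quaternary carbon: an isobutyl group in the isobutyl member, attached through its methylene carbon, and a 4-bromophenyl group in the 4-bromophenyl member, attached through the ring carbon opposite the bromine. On both sides of each reaction this group sits further off from the atoms whose bonds change, with the quaternary carbon between it and C3.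

The four reaction energies are electronic energies, computed at B3LYP-D3(BJ)/def2-SVP; the same structures, those optimised in the gas phase, are used in both media; one definition serves both members: right-hand side less left-hand side, taken between the separate, relaxed molecules of the two sides; which member has the lower, that is the more negative, reaction energy is said only for differences above 1.0 kcal/mol. For the reaction energy in the gas phase the calculation returns -75.8 kcal/mol for the isobutyl member and -74.1 kcal/mol for the 4-bromophenyl member; the two differ by 1.7 kcal/mol, with the isobutyl member the lower. In a conductor-like polarizable continuum model of acetonitrile the isobutyl member shows a reaction energy of -75.2 kcal/mol, the 4-bromophenyl member one of -74.1 kcal/mol; the two differ by 1.1 kcal/mol, with the isobutyl member the lower. The 4-bromophenyl member's reaction energy less the isobutyl member's equals the energy of an exchange on paper, in which the 4-bromophenyl member's reaction runs forwards and the isobutyl member's backwards. The isobutyl member's reaction energy shifts by +0.6 kcal/mol between the gas phase and the conductor-like model of acetonitrile; the 4-bromophenyl member's shifts by 0.0 kcal/mol; the difference was +1.7 kcal/mol and becomes +1.1 kcal/mol: a change of 0.6 kcal/mol. The count for this class covers 177 pairs built from 135 reactions: signs aside, the median is 0.4 kcal/mol for a reaction energy's shift and 0.3 kcal/mol for a difference's change, and 0.7 kcal/mol bounds the change in eight pairs out of ten; 79 pairs can be ranked in the gas phase, and in the conductor-like model of acetonitrile the ranking is unchanged in 67, reversed in none and lost, as too close, in 12; that count includes this pair. For a pair of the class that was not counted, no correction is applied: the difference in the gas phase is taken over in the conductor-like model of acetonitrile, and eight times out of ten that misses by 0.7 kcal/mol or less; the ranking is kept in 67 of 79 ranked pairs; one reaction energy alone shifts by 0.4 kcal/mol in the median, more than the 0.3 kcal/mol of a difference but short of double; agreement between the two settings is counted; the accuracy of the continuum model is a separate matter. In this pair the difference changes by 0.6 kcal/mol, within the rule's 0.7 kcal/mol; the ranking is the same both times: the isobutyl member lies lower in the gas phase and in the conductor-like model of acetonitrile.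

How often such an estimate holds was counted on some computed cases of the class; for further cases it may hold less often.

With the geometries unchanged, a better level, ωB97M-V/def2-TZVP, gives gas-phase reaction energies of -69.0 kcal/mol for the isobutyl member and -67.9 kcal/mol for the 4-bromophenyl member.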